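Let us start from the bonds in `CC(C)(C)/[CH:2]=[CH:5]/C(=[OH+])/[CH:7]=[CH:4]/Cl>>CC(C)(C)[C@@H:2]1[CH+:5]C(O)=[CH:7][C@H:4]1Cl`. C2-C4 has to be made, and the drawing breaks no bond outright. C2-C5 drops to a single bond. C7-C4 drops to a single bond as well. On the left of the arrow we have an open chain: C2 carries the tert-butyl group, C4 carries the chlorine, and C5 and C7 flank the carbon that bears the oxygen. The formal positive charge stands on that oxygen. On the right of the arrow the formal positive charge stands on C5, the oxygen is a hydroxyl group, and the carbon bearing it is joined to C7 by a double bond. The product as drawn holds a five-membered ring. Its members are C2, C5, the oxygen-bearing carbon, C7 and C4. C2 and C4 are stereocentres there, with the tert-butyl group on one and the chlorine on the other.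

The step drawn here, read from left to right, is a Nazarov cyclisation. The path runs in one stage.

Now we want numbers on the board, and we fix our terms: unless something else is named, an energy here is an electronic energy at B3LYP-D3(BJ)/def2-SVP in the gas phase, and a barrier is counted from the minimum at the reactant end of the path. For the bonds, charges are IAO charges and bond orders are Wiberg bond orders in the IAO basis. We put our eye on C2-C4 and walk along the path. 25% into the stretch of the path in which the bonds change, the electronic energy at B3LYP-D3(BJ)/def2-SVP in the gas phase stands at 12.5 kcal/mol above the minimum at the reactant end of the path; C2-C4 is 2.52 Å long (bond order 0.11).

C2 and C4 remain the atoms to watch. Where does the transition state lie? The transition state lies at 69% of the stretch of the path in which the bonds change. How high is the barrier? The calculation gives the step a barrier in electronic energy above the minimum at the reactant end of the path at B3LYP-D3(BJ)/def2-SVP in the gas phase that comes to 22.2 kcal/mol. Right beside it we write a barrier in electronic energy above the minimum at the reactant end of the path at ωB97M-V/def2-TZVP//B3LYP-D3(BJ)/def2-SVP in the gas phase that comes to 20.7 kcal/mol. How far has the bond change come at that saddle point? Judged by how far the bond change has come at the transition state, 51% (under 40% early, over 60% late), the transition state is central; the per cent of the stretch says where it lies on the way, which is another measure. And C2-C4 by itself, where does it reach the midpoint of its change? C2-C4 reaches half of its change at 68% of the stretch of the path in which the bonds change.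

We go on past the transition state, with our eye on C2-C4. 75% into the stretch of the path in which the bonds change, the electronic energy at B3LYP-D3(BJ)/def2-SVP in the gas phase stands at 21.0 kcal/mol above the minimum at the reactant end of the path; C2-C4 is 1.83 Å long (bond order 0.67). At 75% of that stretch the path is not yet at its end: the energy there lies 8.9 kcal/mol above the minimum at the product end of the path. The step carries a reaction energy of 12.1 kcal/mol in electronic energy between the minima at the two ends of the path at B3LYP-D3(BJ)/def2-SVP in the gas phase.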